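The groups at the reacting atoms can be read from the reaction as drawn, `COC[NH2+:8][BH3-:1].C1CC1[N:5]=[CH2:4]>>COC[NH:8][BH2:1].C1CC1[NH:5][CH3:4]`. As drawn, from left to right, this step is a transfer of two hydrogens from an amine borane to an imine. In the amine borane `COC[NH2+:8][BH3-:1]`, B1 carries three hydrogens, H1 among them, and is bonded to N8. N8 carries two hydrogens, H8 among them, and a methoxymethyl group, which is joined to it through its methylene carbon. The drawing places a formal positive charge on N8 and a formal negative charge on B1. The imine `C1CC1[N:5]=[CH2:4]` is uncharged and has a terminal methylene carbon, C4, doubly bonded to N5, and N5 bears a cyclopropyl group. H1 leaves B1 and passes to C4: B1-H1 breaks and H1-C4 forms. H8 leaves N8 and passes to N5: H8-N8 breaks and H8-N5 forms. C4-N5 drops to a single bond. The amine `C1CC1[NH:5][CH3:4]` has H8 and the cyclopropyl group on N5, and C4 is now a methyl carbon. The partner product `COC[NH:8][BH2:1]` has one hydrogen on N8 and two on B1, and it is drawn with no formal charge. The geometries are those optimised in the gas phase, and a solvent model enters by single-point energies on them; the level is B3LYP-D3(BJ)/def2-SVP throughout, and the kind of energy is electronic; barriers are heights above the separated molecules. In the gas phase this step's barrier is 7.5 kcal/mol; in a conductor-like polarizable continuum model of acetonitrile it is 15.1 kcal/mol; the shift with the change of medium is +7.6 kcal/mol. Among the steps counted for the class, 117 in all, the median of the shifts is +9.4 kcal/mol, and +6.9 kcal/mol to +11.1 kcal/mol is the span of eight in ten; this step is one of the counted; it lies within that span. As for a further step of this class, the estimate of the barrier in the conductor-like model of acetonitrile is the value in the gas phase plus 9.4 kcal/mol, plus or minus 2.5 kcal/mol (so far does the span reach from its median); the margin takes up the spread of the shift: how near a continuum model comes to a real solvent is another matter. Worked through for this step, 7.5 kcal/mol plus 9.4 kcal/mol equals 16.9 kcal/mol, while the conductor-like model of acetonitrile gives 15.1 kcal/mol, and that leaves 1.8 kcal/mol, inside the margin; without the 9.4 kcal/mol of the rule the gap is 7.6 kcal/mol. With the geometries unchanged, a better level, ωB97M-V/def2-TZVP, gives this step a gas-phase barrier of 15.8 kcal/mol.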